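A: Read the groups off the drawing: `C[C@H:5](C(F)(F)F)[CH2:6][O:4][CH:2]=[O:1]>>C[C:5](C(F)(F)F)=[CH2:6].[O:4]=[CH:2][OH:1]`. C5 carries a methyl group, H5 and the trifluoromethyl group. C6, next to it, carries O4, and O4 is joined to C2, which is double-bonded to O1.

B: And the other member?

A: `C[C@H:5]([CH2:6][O:4][CH:2]=[O:1])c1ccc([N+](=O)[O-])cc1` has the same skeleton, with a 4-nitrophenyl group on C5 in place of the trifluoromethyl group.

B: Where does that put the change relative to the reacting atoms?

A: Directly on one of them. H5-C5 and C6-O4 break, H5-O1 forms, C5-C6 and C2-O4 rise to double bonds, and C2-O1 drops to a single bond. The reacting atoms form a ring of six atoms at the transition state.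

B: What would one expect from the structures alone?

A: The forecaster reasoned that a 4-nitrophenyl group on C5 would conjugate with the forming double bond. It thought a trifluoromethyl group would offer no pi system for that conjugation. It argued that this group would destabilize positive character at C5 and C6. It judged the added acidity of H5 to be smaller than the lost conjugation. The forecaster expected the 4-nitrophenyl member to have the lower barrier, and it guessed a figure for the gap. What follows is electronic energy at ωB97M-V/def2-TZVP on geometries from B3LYP-D3(BJ)/def2-SVP in the gas phase, with each barrier counted from the reactant at its lowest located minimum, wherever nothing else is named. The blind forecast that the 4-nitrophenyl member would have the lower barrier holds: the barrier in electronic energy above the reactant at its lowest located minimum at ωB97M-V/def2-TZVP//B3LYP-D3(BJ)/def2-SVP in the gas phase for the trifluoromethyl member, 52.5 kcal/mol, is higher than that for the 4-nitrophenyl member, 51.0 kcal/mol. On the size of the gap, the blind forecast of 4.0 kcal/mol for the gap by which the 4-nitrophenyl member would lie below the other, both barriers taken in electronic energy above the reactant at its lowest located minimum at ωB97M-V/def2-TZVP//B3LYP-D3(BJ)/def2-SVP in the gas phase, came out 2.5 kcal/mol too large.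

B: Stated from one member to the other?

A: In the calculation, the barrier in electronic energy above the reactant at its lowest located minimum at ωB97M-V/def2-TZVP//B3LYP-D3(BJ)/def2-SVP in the gas phase of the trifluoromethyl member lies 1.5 kcal/mol above that of the 4-nitrophenyl member.

B: Now the transition states. What about H5-C5, on the carbon that bears the group, and then H5-O1 and C6-O4?

A: The bond orders are of Wiberg's kind, in the IAO basis, at B3LYP-D3(BJ)/def2-SVP. The two members are about the same in the H5-O1 distance, the H5-C5 distance, the C6-O4 distance, the share of its change in bond order that H5-O1 has made, the share of its change in bond order that H5-C5 has made and the share of its change in bond order that C6-O4 has made, all at the transition state.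

B: How do the forming and breaking bonds compare inside the 4-nitrophenyl member?

A: At the transition state of the 4-nitrophenyl member, H5-O1 and C6-O4 are about equally far along.

B: Where do the saddle points stand along the path?

A: The transition state is central in both members.

B: And where does the step end?

A: With the alkene and formic acid apart, the reaction energy in electronic energy between the separate, relaxed molecules of the two sides at ωB97M-V/def2-TZVP//B3LYP-D3(BJ)/def2-SVP in the gas phase for the 4-nitrophenyl member, 14.8 kcal/mol, is lower than that for the trifluoromethyl member, 17.2 kcal/mol.

B: What do the barriers look like at the level of the geometries?

A: The barrier in electronic energy above the reactant at its lowest located minimum at B3LYP-D3(BJ)/def2-SVP in the gas phase for the 4-nitrophenyl member, 45.9 kcal/mol, is lower than that for the trifluoromethyl member, 48.5 kcal/mol.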